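The ethoxycarbonyl member: `CCOC(=O)C/[C:4]([CH2:1]C(=O)OCC)=[O+:7]/[O-:3]>>CCOC(=O)C/[C:4](=[CH:1]\C(=O)OCC)[O:7][OH:3]`

The 2-pyridyl member: `c1ccc(C/[C:4](=[O+:7]/[O-:3])[CH2:1]c2ccccn2)nc1>>c1ccc(C/[C:4]([O:7][OH:3])=[CH:1]\c2ccccn2)nc1`

The two reactions drawn here belong to one class: read from left to right, each is a 1,4-shift of a hydrogen from the syn alkyl group of a carbonyl oxide to its end oxygen.

The change between the two structures is the group on C1 and on the other methylene bonded to C4: an ethoxycarbonyl group in the ethoxycarbonyl member, a 2-pyridyl group in the 2-pyridyl member. The ethoxycarbonyl group is attached through its carbonyl carbon. The 2-pyridyl group is a six-membered ring with one nitrogen, attached through the carbon next to that nitrogen. Each reactant is a neutral carbonyl oxide: C4 carries a double bond to O7, O7 carries a positive formal charge and a single bond to the end oxygen O3, and O3 carries a negative formal charge. C4 also carries two methylene groups. One of them is C1, which holds the migrating hydrogen H1; the other bears the same group as C1 in each member and takes part in none of the bond changes. In both members the same bonds change: H1-O3 forms and H1-C1 breaks, C1-C4 rises to a double bond, and C4-O7 drops to a single bond. The varied group sits directly on a reacting atom: C1 is the carbon whose bond to H1 breaks and which ends up doubly bonded to C4. Each product is a vinyl hydroperoxide with no formal charges, in which C4 holds O7, O7 holds O3, and O3 holds the former H1.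

A barrier means, for both members, the height above the reactant at its lowest located minimum; each structure is optimised at B3LYP-D3(BJ)/def2-SVP, and the harmonic frequencies are computed on it at the same level; the barriers are given at B3LYP-D3(BJ)/def2-SVP, in the gas phase, all of them; at 1.0 kcal/mol or less a gap counts as too close to call; the zero-point-corrected energy is the electronic energy plus the zero-point energy of the harmonic vibrations.

For the ethoxycarbonyl member the barrier in electronic energy is 11.8 kcal/mol, for the 2-pyridyl member it is 15.4 kcal/mol: the two lie 3.6 kcal/mol apart, and the ethoxycarbonyl member has the lower barrier.

The ethoxycarbonyl member's barrier stands at 9.3 kcal/mol and the 2-pyridyl member's at 12.5 kcal/mol in the zero-point-corrected energy, a gap of 3.2 kcal/mol with the ethoxycarbonyl member as the lower.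

From electronic energy to the zero-point-corrected energy the ethoxycarbonyl member's barrier moves by -2.5 kcal/mol and the 2-pyridyl member's by -2.9 kcal/mol; the gap, the 2-pyridyl member's barrier less the ethoxycarbonyl member's, goes from +3.6 kcal/mol to +3.2 kcal/mol: a move of 0.4 kcal/mol.

With 82 pairs of 38 reactions of this class counted, a gap moves by 0.2 kcal/mol in the median where a barrier moves by 2.7 kcal/mol (sizes alone), and by 0.4 kcal/mol or less in eight pairs of ten; 54 of the pairs have a gap that is called in electronic energy: in the zero-point-corrected energy the order is kept in 52 of these, turned round in none and too close to call in 2; this pair is among those counted.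

When a further pair of the class is taken up, the gap in electronic energy stands for the gap in the zero-point-corrected energy, give or take 0.4 kcal/mol in eight cases of ten; a single barrier is another matter: its median move, 2.7 kcal/mol, is at least twice the gap's, 0.2 kcal/mol; what is counted is what the change of the kind of energy does to a pair's gap, not the error of the harmonic treatment.

For this pair the gap's move is 0.4 kcal/mol: within the 0.4 kcal/mol that covers eight cases of ten; the pair's order holds: the ethoxycarbonyl member has the lower barrier in electronic energy and in the zero-point-corrected energy.

How often such an estimate holds was counted on some computed cases of the class; for further cases it may hold less often.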